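`C/[CH:3]=[CH:4]\O.C[C:8](C)=[NH:7]`

Here is the reaction, with the bonds to be made and unmade at C3, C4, N7 and C8: `C/[CH:3]=[CH:4]\O.C[C:8](C)=[NH:7]>>C[C:8]1(C)[NH:7][C@@H:4](O)[C@H:3]1C`. In this step a carbon-carbon bond forms, a carbon-nitrogen bond forms, a carbon-carbon double bond becomes a single bond and a carbon-nitrogen double bond becomes a single bond; the steps of its class, steps that start from two molecules, taken from a public data set and computed anew, all share this pattern of bonds between the same elements. Of a structure only the changing bonds, and which of them have an atom in common, decide on membership; 10 non-hydrogen atoms is the largest member's size.

Now look at what you have in this step. What is the first molecule? It is the enol `C/[CH:3]=[CH:4]\O`, a chain of three carbons with the double bond between C3 and C4. C3 carries a methyl group and one hydrogen, C4 carries a hydroxyl group and one hydrogen, and as drawn the methyl and the hydroxyl stand cis across the double bond. And the second molecule? It is the imine `C[C:8](C)=[NH:7]`: C8 carries two methyl groups, and N7, double-bonded to C8, carries one hydrogen. Which atoms pair up? C8-C3 forms and N7-C4 forms, in the same step. C4-C3 drops to a single bond, and C8-N7 drops to a single bond. At the saddle point the reacting atoms C3, C4, N7 and C8 form a ring of four atoms. What is new in the product `C[C:8]1(C)[NH:7][C@@H:4](O)[C@H:3]1C`? It is a saturated four-membered ring of three carbons and one nitrogen, an azetidine: C8 now bears two methyl groups and two ring bonds, N7 is a ring nitrogen with its hydrogen, C4 holds the hydroxyl group beside that nitrogen, C3 holds its methyl group, and C3 and C4 are now stereocentres.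

In this class two molecules meet at the saddle point; level, geometries and harmonic frequencies: B3LYP-D3(BJ)/def2-SVP; ideal gases, 298.15 K, 1 atm each; barriers count from the separated molecules. To the electronic barrier are added the changes in zero-point energy and thermal enthalpy and the entropy term, which is minus the temperature times the change in entropy. A correction of +14.0 kcal/mol leads from this step's barrier of 55.4 kcal/mol in electronic energy to 69.4 kcal/mol in free energy. +14.4 kcal/mol is the entropy term by itself: where two molecules moved and turned freely, one unit does so at the saddle point, and the rest has become vibration. The class is counted over 82 steps: their median correction is +13.4 kcal/mol, and four in five of them fall between +12.1 kcal/mol and +14.4 kcal/mol; the step told here lies inside that range. A margin of 1.3 kcal/mol around the electronic barrier plus 13.4 kcal/mol took in at least four in five of these steps: keep it for a further step. Tried on this step: 55.4 kcal/mol and 13.4 kcal/mol add up to 68.8 kcal/mol; the calculation gives 69.4 kcal/mol: 0.6 kcal/mol off, inside the margin.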